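Notes for later: ketene plus aldehyde, ring closure in one record.

On one side is the ketene `C[CH:9]=[C:7]=O`. C9 carries a methyl group and one hydrogen and is double-bonded to C7, and C7 holds its own oxygen by a second double bond and carries no hydrogen. On the other side is the aldehyde `CC(C)(C)OC[CH:4]=[O:1]`. C4 carries one hydrogen, is double-bonded to O1, and has a methylene group as its third neighbour; that methylene leads through an ether oxygen to a tert-butyl group. The ether oxygen therefore sits two bonds away from the aldehyde carbon.

The product is `CC(C)(C)OC[C@@H:4]1[C@@H:9](C)[C:7](=O)[O:1]1`. Its ring has four members, three carbons and one oxygen, and a carbonyl group sits on the ring.

Now read the labels across. C9-C4 is a new bond and C7-O1 is a new bond, which makes two bonds that form. C9-C7 drops to a single bond, and C4-O1 drops to a single bond. Counting neighbours helps me keep this straight: C4 and C9 go from three neighbours to four, C7 from two to three, O1 from one to two. The methyl group stays on C9, the side chain with the ether stays on C4, and the oxygen on C7 stays outside the ring as the carbonyl oxygen. None of the bonds that change touches the side chain. In the product both C4 and C9 are drawn with a defined configuration.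

That leaves three things open. How high is the climb from the complex of the two molecules? Where on the path does the transition state lie? And do C9-C4 and C7-O1 change together or one after the other?

Two conventions come in here, ahead of any numbers. Unless something else is named, an energy here is an electronic energy at B3LYP-D3(BJ)/def2-SVP in the gas phase, and a barrier is counted from the complex of the two partners. Also, bond orders are Wiberg bond orders in the IAO basis.

The things to watch along the path are the two distances C9-C4 and C7-O1, their bond orders, and the energy. At 2% of the stretch of the path in which the bonds change the electronic energy at B3LYP-D3(BJ)/def2-SVP in the gas phase is 12.6 kcal/mol above the complex of the two partners, with C9-C4 at 2.78 Å (bond order 0.03), C7-O1 at 2.22 Å (0.10).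

Next comes the top of the climb and its place on the path. The transition state comes at 37% of the stretch of the path in which the bonds change, and judged by how far the bond changes have come, the transition state is central.

The climb comes out as a barrier of 25.0 kcal/mol in electronic energy above the complex of the two partners at B3LYP-D3(BJ)/def2-SVP in the gas phase. Right beside it stands a barrier of 28.0 kcal/mol in electronic energy above the complex of the two partners at ωB97M-V/def2-TZVP//B3LYP-D3(BJ)/def2-SVP in the gas phase.

Now the question of the two new bonds. C7-O1 is half changed at 35% of the stretch of the path in which the bonds change, and C9-C4 is half changed at 48% of that stretch.

Further along the stretch, the same two distances are the ones to read again, now with the ring closing. At 51% of the stretch of the path in which the bonds change the electronic energy at B3LYP-D3(BJ)/def2-SVP in the gas phase is 22.7 kcal/mol above the complex of the two partners, with C9-C4 at 2.28 Å (bond order 0.53), C7-O1 at 1.49 Å (0.78).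

Is there a stop anywhere between the complex and the ring? The path has a single stage.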